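How does a methoxy group shift from one terminus of a three-carbon unit to the other within a single step? The reactant `C[O:7][CH2:8][C:1]#[CH:2]` holds O7 on the methylene carbon C8, which is bonded to C1, and C1 is joined to the terminal carbon C2 by a triple bond. In the product `C[O:7][CH:2]=[C:1]=[CH2:8]` O7 sits on C2, and C1 carries two double bonds, one to C2 and one to C8. Reading the two drawings side by side gives the list of changes. O7-C2 forms. O7-C8 breaks. C1-C2 drops to a double bond, and C8-C1 rises to a double bond. The four reacting atoms O7, C8, C1 and C2 make up a ring of four atoms at the saddle point, so the oxygen must hold on to both carbon termini at once. The methyl group on O7 takes no part in the bond changes.

How far is the oxygen from each carbon at the saddle point? The calculation gives O7-C2 at 1.74 Å and O7-C8 at 1.78 Å at the transition state. For reference, the calculation places O7-C8 measuring 1.42 Å in the reactant as the data set optimised it and O7-C2 measuring 1.38 Å in the product as the data set optimised it. How much bonding remains in each contact? On the meaning of the quantities used next, charges are IAO charges and bond orders are Wiberg bond orders in the IAO basis, at B3LYP-D3(BJ)/def2-SVP on the data set's geometries. The oxygen contacts appear as O7-C2 with a bond order of 0.58 at the transition state and O7-C8 with a bond order of 0.60. The carbon skeleton shows C1-C2 with a bond order of 2.10 and C8-C1 with a bond order of 1.24. On how far each oxygen bond has come: O7-C2 stands at 55% of its change in bond order, and O7-C8 stands at 39% of its change in bond order. Which side does the saddle point look like? According to the calculation, on average the two forming and breaking bonds stand at 47% of their change in bond order, and the transition state is central.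

Does the oxygen carry extra charge while it bridges the two carbons? The calculation assigns a charge of -0.37 e on O7 in the reactant as the data set optimised it and a charge of -0.35 e on O7 at the transition state.

What does this four-membered arrangement cost? On the energies, what follows is enthalpy at B97-D3/def2-mSVP in the gas phase wherever nothing else is named, with each barrier counted from the reactant as the data set optimised it. The energies at B97-D3/def2-mSVP are those of the data set of Grambow, Pattanaik and Green; the set checked that the motion of the imaginary mode fits the bonds that change and reports no path followed down from the saddle point; bond orders, charges and any energy named at B3LYP-D3(BJ)/def2-SVP are ours, on the data set's geometries. The calculation gives a barrier of 56.6 kcal/mol in enthalpy at B97-D3/def2-mSVP in the gas phase (above the reactant as the data set optimised it). How do the two sides compare? The calculation gives a reaction energy of -8.3 kcal/mol in enthalpy at B97-D3/def2-mSVP in the gas phase (between the two sides as the data set optimised them). For the back reaction the calculation gives a reverse barrier of 64.9 kcal/mol in enthalpy at B97-D3/def2-mSVP in the gas phase (above the product as the data set optimised it).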